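The fluoro member: `C[SiH:7](C)[CH2:3][C:4](c1ccc(F)cc1)=[O:1]>>C[SiH:7](C)[O:1][C:4](c1ccc(F)cc1)=[CH2:3]`. The hydrogen member: `C[SiH:7](C)[CH2:3][C:4](c1ccccc1)=[O:1]>>C[SiH:7](C)[O:1][C:4](c1ccccc1)=[CH2:3]`.

Each of the two reactions drawn here, read from left to right, is a 1,3-shift of a silyl group from carbon to oxygen.

What stays the same in both reactions is the whole reacting core. Each reactant is an aryl ketone: the carbonyl carbon C4 is double-bonded to O1 and carries a benzene ring on one side and the methylene carbon C3 on the other. C3 is bonded to the silicon atom Si7, which also carries two methyl groups and one hydrogen. Note for later: four atoms to keep track of, namely Si7, C3, C4 and O1.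

In both reactions, Si7-O1 forms and Si7-C3 breaks. C3-C4 rises to a double bond, and C4-O1 drops to a single bond. No bond to the methyl groups or the hydrogen on Si7 changes, and C3 keeps its two hydrogens, ending up as a terminal methylene group.

The one group that is changed sits on the benzene ring, para to the ring carbon attached to C4: a fluorine atom in the fluoro member, a hydrogen atom in the hydrogen member. That site is neither a reacting atom nor next to one; it lies further off, across the ring.

The products are silyl enol ethers, with the dimethylsilyl group on O1 and the aryl ring still on C4.

Either member's barrier starts from the reactant at its lowest located minimum; gaps of 1.0 kcal/mol or less are left uncalled; both kinds of energy rest on the geometries computed at B3LYP-D3(BJ)/def2-SVP, and the harmonic frequencies are computed there too; every barrier below is computed at B3LYP-D3(BJ)/def2-SVP in the gas phase; 298.15 K and 1 atm, ideal gas, are the conditions of the free energies.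

The fluoro member's barrier stands at 33.1 kcal/mol and the hydrogen member's at 31.9 kcal/mol in electronic energy; the hydrogen member's is the lower by 1.2 kcal/mol.

In free energy, the fluoro member has a barrier of 34.0 kcal/mol and the hydrogen member one of 31.7 kcal/mol; the gap is 2.3 kcal/mol, and the lower barrier is the hydrogen member's.

From electronic energy to free energy the fluoro member's barrier moves by +0.9 kcal/mol and the hydrogen member's by -0.2 kcal/mol; taken as the hydrogen member's barrier less the fluoro member's, the gap is -1.2 kcal/mol in electronic energy and -2.3 kcal/mol in free energy, a move of 1.1 kcal/mol.

Across 196 counted pairs of 185 reactions in this class, a barrier's move has a median size of 0.4 kcal/mol, a gap's move one of 0.5 kcal/mol, and eight of ten gaps move by no more than 0.9 kcal/mol; where the gap is called in electronic energy, in 127 pairs, the order holds in free energy in 105, turns in none and is too close to call in 22; the count takes in this pair too.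

Where a further pair of the class comes in, the gap in free energy is usually found within 0.9 kcal/mol of the gap in electronic energy; a barrier's own median move, 0.4 kcal/mol, does not exceed a gap's 0.5 kcal/mol; these numbers are on the change of the kind of energy alone, not on how true the harmonic treatment is.

The gap of this pair moves by 1.1 kcal/mol, which lies beyond the 0.9 kcal/mol that covers eight cases of ten; the order of the two holds, with the hydrogen member the lower in electronic energy as in free energy.

How often such an estimate holds was counted on some computed cases of the class; for further cases it may hold less often.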